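At the reactant end of the path, before any bond has started to change, there are two separate molecules, and the step that joins them is `Cl[C:5](=[CH2:3])[CH:7]=[O:4].CO[C:6](OC)=[CH2:2]>>CO[C:6]1(OC)[O:4][CH:7]=[C:5](Cl)[CH2:3][CH2:2]1`. As drawn, from left to right, this step is a hetero-Diels-Alder reaction of a heterodiene with an alkene. The heterodiene is `[CH2:3]=[C:5](Cl)[CH:7]=[O:4]`, an unsaturated aldehyde. Its chain of four atoms runs O4, C7, C5, C3, with double bonds at C7-O4 and C3-C5 and a single bond at C5-C7. The alkene is `[CH2:2]=[C:6](OC)OC`, with its double bond at C2-C6.

The groups on these atoms can be read off the drawn structures. C3 is a methylene end with two hydrogen atoms. C5, its neighbour in the chain, carries a chlorine atom, the one substituent on the chain other than hydrogen. C7 carries the aldehyde hydrogen, and O4 has no bond beyond the one to C7. In the alkene, C2 is also a methylene end, while C6 carries two methoxy groups, each attached through its oxygen atom. The chlorine atom thus stands next to C3, one of the two ends of the chain, and the methoxy groups stand directly on C6, one of the two alkene carbons.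

Two bonds form between the two molecules. C3-C2 forms between the two methylene ends, and O4-C6 forms between the aldehyde oxygen and the carbon that bears the methoxy groups. Within the chain, C3-C5 drops to a single bond, C7-O4 drops to a single bond, and C5-C7 rises to a double bond. In the alkene, C2-C6 drops to a single bond. No bond is lost outright, and every atom of both reactants stands in the one product, `CO[C:6]1(OC)[CH2:2][CH2:3][C:5](Cl)=[CH:7][O:4]1`. This product holds a six-membered ring of C6, O4, C7, C5, C3 and C2, and its one ring double bond is C5-C7. Around the ring, C6 keeps its two methoxy groups, O4 has only its two ring bonds, C7 keeps its hydrogen, C5 keeps its chlorine, and C3 and C2 are adjacent methylene groups. C6 now carries three oxygen atoms, O4 and those of the two methoxy groups, and C2 is its fourth neighbour.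

Counted from the complex of the two partners, the energies are electronic, at B3LYP-D3(BJ)/def2-SVP in the gas phase; how far a bond has come is measured by the share made of its change in Wiberg bond order from end to end of the path. 9.9 kcal/mol is the barrier, -29.1 kcal/mol the reaction energy. At the saddle point C3-C2 measures 1.99 Å (bond order 0.50) and O4-C6 measures 2.92 Å (bond order 0.06). There the two forming bonds have come 28% of their way on the mean; in its class, 165 steps computed alike, the median is 35% and eight of ten lie between 28% and 42%: this step lies at the lower edge of that span, within a point of its end. Up to a reaction energy of -29.0 kcal/mol, their median, these steps make up the more downhill half, with saddle points at a median of 30%; the other half at 39%: in this class the bonds have come less far at the saddle points of the more downhill steps; this step is of the more downhill half. Its class beside two others computed alike, in the order of their median reaction energies; each gives that median and the median of how far the bonds have come at the saddle points: a 1,3-dipolar cycloaddition of an azide to an alkyne, 145 steps: -66.6 kcal/mol, 22%; this step's class, 165 steps: -29.0 kcal/mol, 35%; a Chugaev elimination, 42 steps: +2.6 kcal/mol, 45%. In 63 of every 100 steps of this step's class the bond that stands in C3-C2's place is further along at the saddle point than the one in O4-C6's, in 0 the other way round; in 37 the two are level or no call can be made; in this step C3-C2 is the further along. In this step's class the bonds have come within 7 points of the class's median in eight of ten or more of the steps: so much to allow for on a next step of the class; less far the more downhill that next step is.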